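Note to self, start with the groups on and next to the reacting atoms in `CC(C)C/[C:3]([CH:7]=[CH2:1])=[CH:6]/[C:4](C)=[C:9]=O>>CC(C)C[C:3]1=[CH:7][CH2:1][C:9](=O)[C:4](C)=[CH:6]1`: C4 carries a methyl group, and C3, two atoms along the chain, carries an isobutyl group. The step drawn here, read from left to right, is a six-electron ring closure of a dienylketene to a cyclohexa-2,4-dienone. The left side is an open-chain ketene. C9 is its central carbon, double-bonded to the oxygen on one side and to C4 on the other. C4 is joined by a single bond to C6, which bears one hydrogen and is double-bonded to C3. C3 also holds a vinyl group through a single bond to C7, and that vinyl group ends in the methylene carbon C1. The right side is a six-membered ring ketone, with ring atoms C9, C4, C6, C3, C7 and C1 in that order and C9 as the carbonyl carbon. The new bond is C9-C1, between the ketene carbon and the methylene end, and it closes the ring. C9-C4 drops to a single bond, C4-C6 rises to a double bond, C6-C3 drops to a single bond, C3-C7 rises to a double bond, and C7-C1 drops to a single bond. Both levels are run on one set of geometries, from B3LYP-D3(BJ)/def2-SVP; all energies are electronic energies in the gas phase; reaction energies are differences between the reactant and the product, each at its lowest located minimum. For this step the calculation gives a reaction energy of -32.0 kcal/mol at B3LYP-D3(BJ)/def2-SVP and of -28.9 kcal/mol at B3LYP-D3(BJ)/def2-TZVP: a shift of +3.1 kcal/mol. Over 127 counted steps of this class, the median shift is +3.3 kcal/mol and eight of ten fall between +2.5 kcal/mol and +4.2 kcal/mol; among those counted, this step lies inside that span. On a further step of the class, add 3.3 kcal/mol to its reaction energy at B3LYP-D3(BJ)/def2-SVP to estimate the one at B3LYP-D3(BJ)/def2-TZVP, give or take 0.9 kcal/mol (how far that span reaches from its median); it is the shift's spread that the margin measures: how near either level comes to the true value is another matter. Applied to this step, the rule turns -32.0 kcal/mol into -28.7 kcal/mol (plus 3.3 kcal/mol), where B3LYP-D3(BJ)/def2-TZVP gives -28.9 kcal/mol; the difference, 0.2 kcal/mol, is inside the margin.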